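Start with me at the reactant end of the path, and look at the anion you have on the board: `Fc1c[c:2]2c(cc1-c1cccc(Cl)c1)[c:10]([C:8](=[O:5])[O-:1])[n:6][o:4]2`. You see a benzene ring fused to a five-membered ring, and that five-membered ring holds O4, N6, C10 and two carbons shared with the benzene ring, one of them C2. Trace it atom by atom: O4 sits on C2, N6 sits on O4, and C10 sits on N6. C10 carries the carboxylate group, whose carbon is C8, with O5 drawn as the double-bonded oxygen and O1 as the oxygen with the negative charge. The benzene ring also carries a fluorine atom and a chlorophenyl group, and you find both drawn alike on the two sides of the reaction.

Now take the whole step as drawn: `Fc1c[c:2]2c(cc1-c1cccc(Cl)c1)[c:10]([C:8](=[O:5])[O-:1])[n:6][o:4]2>>[O:5]=[C:8]=[O:1].Fc1c[c:2]([O-:4])c([C:10]#[N:6])cc1-c1cccc(Cl)c1`. The step drawn here, read from left to right, is a Kemp decarboxylation, in which a 1,2-benzisoxazole-3-carboxylate loses carbon dioxide as the N-O bond breaks, drawn as one step.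

Read the two sides against each other. Two bonds break: C8-C10, which parts the carboxylate carbon from the ring, and N6-O4, which opens the five-membered ring. On the right you find carbon dioxide, where O1-C8 rises to a double bond. You also find a phenolate with the cyano group on the neighbouring ring carbon, where C10-N6 rises to the triple bond of that group. The formal negative charge stands on O1 on the left and on O4 on the right.

Keep two conventions in mind for the path. Unless the sentence names something else, read every energy as electronic energy at B3LYP-D3(BJ)/ma-def2-SVP (with p functions on hydrogen) in a conductor-like polarizable continuum model of acetonitrile and every barrier as measured from the minimum at the reactant end of the path; the geometries were optimised in that medium too. Bond orders are Wiberg bond orders in the IAO basis.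

Fix your eye on C8-C10 and N6-O4. 24% into the stretch of the path in which the bonds change, the electronic energy at B3LYP-D3(BJ)/ma-def2-SVP (with p functions on hydrogen) in a conductor-like polarizable continuum model of acetonitrile stands at 12.0 kcal/mol above the minimum at the reactant end of the path; C8-C10 is 1.61 Å long (bond order 0.79), N6-O4 is 1.75 Å long (0.76).

Where does the transition state lie? The transition state comes at 54% of the stretch of the path in which the bonds change. And is that early or late? Early or late is judged here by the bond orders: on average the two breaking bonds have come 54% of their way at the transition state (early under 40%, late over 60%), which makes it central; the place on the way, in per cent of the stretch, is a second measure. The climb to that saddle point comes out as an 18.7 kcal/mol barrier above the minimum at the reactant end of the path, in electronic energy at B3LYP-D3(BJ)/ma-def2-SVP (with p functions on hydrogen) in a conductor-like polarizable continuum model of acetonitrile. Right beside it stands a 26.4 kcal/mol barrier above the minimum at the reactant end of the path, in electronic energy at ωB97M-V/def2-TZVP//B3LYP-D3(BJ)/ma-def2-SVP (with p functions on hydrogen) in a conductor-like polarizable continuum model of acetonitrile.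

Do C8-C10 and N6-O4 change together, or one after the other? Along the path C8-C10 lags behind N6-O4. N6-O4 is half changed at 42% of the stretch of the path in which the bonds change, and C8-C10 is half changed at 58% of that stretch. Along the path the bonds change in one stage.

And where do C8-C10 and N6-O4 stand beyond the saddle point? 98% into the stretch of the path in which the bonds change, the electronic energy at B3LYP-D3(BJ)/ma-def2-SVP (with p functions on hydrogen) in a conductor-like polarizable continuum model of acetonitrile stands at 2.4 kcal/mol above the minimum at the reactant end of the path; C8-C10 is 2.26 Å long (bond order 0.08), N6-O4 is 2.49 Å long (0.04). The path goes on beyond the point at 98% of that stretch: the energy there is still 29.1 kcal/mol above the minimum at the product end of the path. The step as a whole has a reaction energy of -26.7 kcal/mol between the minima at the two ends of the path, in electronic energy at B3LYP-D3(BJ)/ma-def2-SVP (with p functions on hydrogen) in a conductor-like polarizable continuum model of acetonitrile.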